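`CO[c:3]1o[cH:6][cH:1][cH:7]1.O=C(C(F)(F)F)[CH:9]=[CH2:4]`

What happens to this reaction when the group on C3 of the ring is methoxy in one case and bromo in the other?

Begin with the drawings, before any energy. The two ring partners are `COc1ccco1` and `Brc1ccco1`, and both meet `C=CC(=O)C(F)(F)F`. Each ring has five atoms, one of them oxygen, and the varied group hangs on a ring carbon bonded directly to that oxygen. Now read the labelled reaction, `CO[c:3]1o[cH:6][cH:1][cH:7]1.O=C(C(F)(F)F)[CH:9]=[CH2:4]>>CO[C@@:3]12O[C@@H:6]([CH:1]=[CH:7]1)[C@H:9](C(=O)C(F)(F)F)[CH2:4]2`. Two bonds form, C3-C4 and C6-C9. C4 is the methylene end of the partner, and C9 is the carbon next to its carbonyl group. C3 bears the varied group: the change sits directly on an atom that takes up a new bond. C6, the other ring carbon beside the oxygen, carries a hydrogen in both members.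

Two questions stand open. What does the swap do to the barrier? And what does it do at the transition state, bond by bond and atom by atom?

Take the barrier now. Unless something else is named, an energy here is an electronic energy at ωB97M-V/def2-TZVP on geometries from B3LYP-D3(BJ)/def2-SVP in the gas phase, and a barrier is counted from the separated molecules. With that convention, the calculation finds that from the bromo member to the methoxy member the barrier in electronic energy above the separated molecules at ωB97M-V/def2-TZVP//B3LYP-D3(BJ)/def2-SVP in the gas phase goes down by 1.8 kcal/mol, from 15.3 kcal/mol to 13.5 kcal/mol.

Now the transition states, one member beside the other. The charges are IAO charges and the bond orders are of Wiberg's kind, in the IAO basis, at B3LYP-D3(BJ)/def2-SVP. The bond to look at now is C3-C4, on the atom that carries the group. Does it stand further along than C6-C9 in each member? At the transition state of the methoxy member, C6-C9 is less advanced than C3-C4, and C3-C4 is further along than C6-C9 at the transition state of the bromo member. And where do the transition states sit along the path? The transition state is central in both members. Side by side, the two members are about the same in the share of its change in bond order that C3-C4 has made, the share of its change in bond order that C6-C9 has made, the charge on C6 and the charge on C9, all at the transition state.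

Turn then to the two atoms of the C3-C4 bond. C3 bears the group, and in the computed structures the charge on C3 at the transition state of the bromo member, 0.12 e, is more negative than that at the transition state of the methoxy member, 0.39 e. For its partner atom, the charge on C4 at the transition state of the bromo member, -0.24 e, is more positive than that at the transition state of the methoxy member, -0.27 e.

Where does the step end? In both products the ring oxygen bridges C3 and C6, and C7-C1 rises to a double bond, while C4-C9, C3-C7 and C1-C6 drop to single bonds. Comparing the energies of the two sides, the reaction energy in electronic energy between the separate, relaxed molecules of the two sides at ωB97M-V/def2-TZVP//B3LYP-D3(BJ)/def2-SVP in the gas phase for the bromo member, -16.7 kcal/mol, and that for the methoxy member, -16.7 kcal/mol, are about the same.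

A second pair of barriers closes the comparison, and there the barrier in electronic energy above the separated molecules at B3LYP-D3(BJ)/def2-SVP in the gas phase for the bromo member, 10.3 kcal/mol, is higher than that for the methoxy member, 8.2 kcal/mol. Each member's transition state is the exo one; the endo paths are not compared here.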